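The case under discussion is drawn as `CC(=O)[C:4]#[N+:3][O-:5].C/[N:6]=[CH:8]/CCC#N>>CC(=O)[C:4]1=[N:3][O:5][C@H:8](CCC#N)[N:6]1C`.

As drawn, from left to right, this step is a 1,3-dipolar cycloaddition of a nitrile oxide to an imine.

On the left, C4 of the nitrile oxide carries an acetyl group, whose carbonyl carbon is bonded directly to C4, and a triple bond joins C4 to N3. N3 bears a formal positive charge, and O5, bonded to it, a formal negative one. In the imine, N6 carries a methyl group. C8, the other end of the N6-C8 double bond, carries one hydrogen and a chain of two methylene units that ends in a cyano group.

On the right stands a single molecule built on a ring of five atoms: C4, N3, O5, C8 and N6. Two bonds are new on this side: C4-N6 joins the carbon of the nitrile oxide to the imine nitrogen, and O5-C8 joins its oxygen to the imine carbon. No bond is gone outright as drawn. C4-N3 drops to a double bond, and N6-C8 drops to a single bond. N3 and O5 carry no formal charge on this side. C8 is a stereocentre in the product, drawn as one configuration.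

Everything here is at B3LYP-D3(BJ)/def2-SVP in the gas phase, the geometries and harmonic frequencies too; throughout this class two molecules become one; each reaction energy is the difference between the separate, relaxed molecules of the two sides: what the product side has, less what the reactant side has. In electronic energy the reaction energy is -44.6 kcal/mol, with zero-point energy -40.6 kcal/mol: this step's correction comes to +4.0 kcal/mol. The correction is a change in zero-point energy, the energy that every vibration keeps even at absolute zero: two molecules end as one, so free motion has turned into further vibrations, and the product side holds more zero-point energy. For the 22,029 computed steps of whatever class in which two molecules become one, the largest with 28 non-hydrogen atoms, around a median of +4.5 kcal/mol, four in five of the corrections lie from +3.4 kcal/mol to +5.6 kcal/mol; for a step whose class is not counted, that gives: electronic reaction energy plus 4.5 kcal/mol, margin 1.1 kcal/mol. That count is mostly of cycloadditions, though, and a whole class of any kind can lie outside its margin. Within the class, over 74 counted steps, the correction has its median at +4.1 kcal/mol; +3.5 kcal/mol to +5.0 kcal/mol holds four of five; the step told here stands inside that range. For a further step of the class: add 4.1 kcal/mol to its electronic reaction energy to obtain the one with zero-point energy; margin 0.9 kcal/mol (how far that range reaches from its median); the two margins come from how far the corrections scatter; the error of the level itself is in neither. On this step, by the count of molecules alone, -44.6 kcal/mol plus 4.5 kcal/mol gives -40.1 kcal/mol, 0.5 kcal/mol from the computed -40.6 kcal/mol: inside the count's margin of 1.1 kcal/mol. The class's rule, worked likewise: -44.6 kcal/mol plus 4.1 kcal/mol gives -40.5 kcal/mol, 0.1 kcal/mol from the computed -40.6 kcal/mol, inside the class's margin of 0.9 kcal/mol; here the class's rule comes nearer.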